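How much free energy does it take to close two new carbon-carbon bonds across an alkyne in one elementary step?

The reaction as drawn is `C[C:4]#[N+:7][CH2-:9].C[C:6]#[C:8]C1OCCO1>>C[C:4]1=[N:7][CH2:9][C:6](C)=[C:8]1C1OCCO1`.

As drawn, from left to right, this step is a 1,3-dipolar cycloaddition of a nitrile ylide to an alkyne.

Partner A is `[CH2-:9][N+:7]#[C:4]C`, which bears C4, N7 and C9, and partner B is `C[C:6]#[C:8]C1OCCO1`, which bears C6 and C8.

Which groups sit on the reacting atoms? In partner A, C4 carries a methyl group and is triple-bonded to N7. N7 has the formal positive charge, and C9, a methylene end, has the formal negative one. In partner B, C6 carries a methyl group and C8 carries a ring. That ring has five atoms, two of them oxygen.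

Which bonds have to change? Two bonds form, C4-C8 and C9-C6, and no bond breaks. C8-C6 and C4-N7 are each drawn as a triple bond on the left and as a double bond on the right. The product holds a new five-membered ring with one nitrogen in it.

How far apart are the reacting carbons at the saddle point? The optimised structure has 2.42 Å for C4-C8 and 2.57 Å for C9-C6 at the transition state. The product end of the path has a C4-C8 distance of 1.49 Å at the product end of the path and a C9-C6 distance of 1.51 Å.

The next question needs bond orders. The charges are IAO charges and the bond orders are of Wiberg's kind, in the IAO basis, at B3LYP-D3(BJ)/def2-SVP. How far has each new bond come? The saddle point has a C4-C8 bond order of 0.19 at the transition state and a C9-C6 bond order of 0.19. Beside these stand a C8-C6 bond order of 2.58 and a C9-N7 bond order of 1.46. The two forming bonds have made 18% of their change in bond order on average.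

Is either new bond ahead of the other? C9-C6 and C4-C8 are about equally far along at the transition state.

Where does this point lie between the two ends of the path? The saddle point is early, and along the path the bonds change in one stage.

Which partner gives up charge on the way there? The frontier orbitals come first: the gap from the HOMO of partner A to the LUMO of partner B at B3LYP-D3(BJ)/def2-SVP, 6.2 eV, is smaller than the gap from the HOMO of partner B to the LUMO of partner A at B3LYP-D3(BJ)/def2-SVP, 6.8 eV. At the saddle point itself, partner A has given up 0.12 e of charge at the transition state, and partner B has taken up 0.12 e of charge at the transition state.

How high is the climb? Barriers are counted from the complex of the two partners; unless something else is named they are given in free energy (low modes after Grimme, 1 atm), in the gas phase, at ωB97M-V/def2-TZVP//B3LYP-D3(BJ)/def2-SVP. The calculation gives a barrier in free energy (low modes after Grimme, 1 atm) above the complex of the two partners at ωB97M-V/def2-TZVP//B3LYP-D3(BJ)/def2-SVP in the gas phase that comes to 12.6 kcal/mol.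

Does a surrounding medium move that climb? Going from the gas phase to the SMD (solvation model based on density) continuum model of acetonitrile at B3LYP-D3(BJ)/def2-SVP, in electronic energy, raises the barrier, counted from the complex of the two partners, by 1.3 kcal/mol.

Where does the step end? The path closes with a reaction energy in free energy (low modes after Grimme, 1 atm) between the minima at the two ends of the path at ωB97M-V/def2-TZVP//B3LYP-D3(BJ)/def2-SVP in the gas phase that comes to -85.8 kcal/mol.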